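Both paths start from one pair of molecules and end in products with one set of connections. The diene is `C1CC12[CH:9]=[CH:2][CH:7]=[CH:5]2`, a five-membered carbon ring with double bonds between C9 and C2 and between C7 and C5, and a single bond C2-C7 between them. The fifth ring atom, a spiro carbon, links C9 to C5 and also belongs to a three-membered ring. The dienophile is `C[C:4](c1ccccc1)=[S:1]`, in which C4 carries a methyl group and a phenyl group and is double-bonded to S1.

The reaction as drawn is `C1CC12[CH:9]=[CH:2][CH:7]=[CH:5]2.C[C:4](c1ccccc1)=[S:1]>>C[C@@:4]1(c2ccccc2)[C@H:9]2C3(CC3)[C@H:5]([CH:7]=[CH:2]2)[S:1]1`. C9 and C5 are the two ends of the diene, and C2 and C7 are its inner carbons. C4 and S1 are the two ends of the dienophile's double bond, and each end finds one partner. C9-C4 forms. C5-S1 forms. C4-S1 drops to a single bond. C9-C2 drops to a single bond, and C7-C5 does likewise. C2-C7 rises to a double bond. The product has a new six-membered ring made of C9, C2, C7, C5, S1 and C4. The spiro carbon stays behind as a one-atom bridge between C9 and C5, and the three-membered ring is carried along unchanged in the drawing, as are the methyl and phenyl groups on C4.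

Nothing in this list of bonds tells the two paths apart. They go by name instead: endo and exo, with the phenyl group on the dienophile as the reference group. The endo path leads to `C[C@:4]1(c2ccccc2)[S:1][C@H:5]2[CH:7]=[CH:2][C@@H:9]1C21CC1` and the exo path to `C[C@:4]1(c2ccccc2)[S:1][C@@H:5]2[CH:7]=[CH:2][C@H:9]1C21CC1`. These two drawings carry identical connections and differ in their stereo marks at C9 and C5. The drawings fix the bonds and the rings, and the numbers remain open. How high is the barrier on each path? What gap lies between the two? And where the transition states are compared atom by atom, what differs?

Along either path the reacting atoms come to a transition state with a ring of six atoms, C9, C2, C7, C5, S1 and C4, named endo on one path and exo on the other. For the progress of the changing bonds and for the atoms, by bond order is meant the Wiberg bond order in the IAO basis, by charge the IAO charge, at B3LYP-D3(BJ)/def2-SVP. As to where each saddle point stands along its path, the transition state is central in both paths.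

Now the heights of the two saddle points. The level is ωB97M-V/def2-TZVP//B3LYP-D3(BJ)/def2-SVP in the gas phase, the energies are given in electronic energy and a barrier is counted from the separated molecules, unless something else is named. For this fork, the barrier in electronic energy above the separated molecules at ωB97M-V/def2-TZVP//B3LYP-D3(BJ)/def2-SVP in the gas phase on the endo path, 10.4 kcal/mol, and that on the exo path, 10.3 kcal/mol, are about the same. What gap does that leave? The barrier in electronic energy above the separated molecules at ωB97M-V/def2-TZVP//B3LYP-D3(BJ)/def2-SVP in the gas phase of the exo path and that of the endo path lie 0.1 kcal/mol apart, which counts as about the same. Set against the fork described at the outset, the exo path and the endo path lie too close to name a winner.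

What can be said of the inside of the two saddle points? The two paths are about the same in the share of its change in bond order that C9-C4 has made, the share of its change in bond order that C5-S1 has made, the charge on C9, the charge on C5 and the charge on C4, all at the transition state. That comparison names three carbons and two bonds, and S1 is the atom to ask about next. The calculation places -0.07 e on S1 at the endo transition state and -0.09 e on S1 at the exo transition state.

At the end of each path stands its bicyclic product, and for these two, the reaction energy in electronic energy between the separate, relaxed molecules of the two sides at ωB97M-V/def2-TZVP//B3LYP-D3(BJ)/def2-SVP in the gas phase on the endo path, -22.7 kcal/mol, and that on the exo path, -23.2 kcal/mol, are about the same. For the method that supplied the geometries, the barrier in electronic energy above the separated molecules at B3LYP-D3(BJ)/def2-SVP in the gas phase on the endo path, 5.7 kcal/mol, and that on the exo path, 5.4 kcal/mol, are about the same.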